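I start from what is drawn. The reactant is `C=CC[C@@H](C=C)c1ccoc1`, with labels `c1cc([C@@H:6]([CH2:7][CH:5]=[CH2:9])[CH:4]=[CH2:1])co1`. C6 is the crowded centre of the drawing in the plain sense of connectivity: it bears a furan ring, a vinyl group and an allyl arm. The vinyl group is C4 and C1, with C1 at the open end. The allyl arm starts at the methylene C7, goes on to C5 and stops at the terminal C9. The furan ring has five atoms and is joined to C6 through a ring carbon.

Now the product, `c1cc(/[CH:6]=[CH:4]/[CH2:1][CH2:9][CH:5]=[CH2:7])co1`. I compare the two drawings bond by bond. C9-C1 forms. C7-C6 breaks. C5-C7 rises to a double bond. C6-C4 rises to a double bond, and this new alkene stands next to the furan ring. C9-C5 drops to a single bond. C4-C1 drops to a single bond. The reacting atoms are C1, C4, C6, C7, C5 and C9. At the transition state they make a ring of six atoms, in the chair shape.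

What would one say from the structures alone? A forecaster who saw no number worked it through. The forecaster reasoned that a shift of this pericyclic kind should pass a single transition state with no intermediate, so the path should run in one stage. The forecaster thought that the furan ring on C6 would take up whatever builds on C6 as C7-C6 stretches. It reasoned that this uneven substitution should let C7-C6 change before C9-C1. The forecaster judged that both bonds would still be partly there at the top, so it expected a central transition state. For the height, the forecaster assumed that the furan ring at the breaking carbon should bring the barrier down from that of the unsubstituted case.

Now I walk the path. I need conventions before any number. For the energies, the level is B3LYP-D3(BJ)/def2-SVP in the gas phase and the energies are given in electronic energy, unless something else is named; a barrier is counted from the minimum at the reactant end of the path. For the bonds, by bond order is meant the Wiberg bond order in the IAO basis, by charge the IAO charge.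

I stop on the way up and look at the two ends of the six-atom ring, C9 facing C1 and C7 leaving C6. 24% into the stretch of the path in which the bonds change, the electronic energy at B3LYP-D3(BJ)/def2-SVP in the gas phase stands at 19.6 kcal/mol above the minimum at the reactant end of the path; C9-C1 is 2.44 Å long (bond order 0.13), C7-C6 is 1.83 Å long (0.77).

Next I want the top. Where does it lie? On its position, the blind forecast that the transition state would be central holds: judged by how far the bond changes have come, the transition state is central. The height of the climb comes out as a barrier of 27.7 kcal/mol in electronic energy above the minimum at the reactant end of the path at B3LYP-D3(BJ)/def2-SVP in the gas phase. On the same geometry, the second level gives a barrier of 35.2 kcal/mol in electronic energy above the minimum at the reactant end of the path at ωB97M-V/def2-TZVP//B3LYP-D3(BJ)/def2-SVP in the gas phase. Set against the path's own height, the blind forecast of 30.0 kcal/mol for the barrier in electronic energy above the minimum at the reactant end of the path at B3LYP-D3(BJ)/def2-SVP in the gas phase came out 2.3 kcal/mol too high.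

I go over the top and look at the same two bonds again on the product side. 74% into the stretch of the path in which the bonds change, the electronic energy at B3LYP-D3(BJ)/def2-SVP in the gas phase stands at 19.0 kcal/mol above the minimum at the reactant end of the path; C9-C1 is 1.90 Å long (bond order 0.75), C7-C6 is 2.35 Å long (0.16).

How many stages does the path have? The blind forecast that the path would run in one stage holds: along the path the bonds change in one stage.

One question is left: which of the two sigma bonds moves ahead of the other? As for that sequence, the forecast that C7-C6 would change before C9-C1 along the path has the numbers leaning in its favour: the bond orders put C7-C6 slightly ahead, though the lead is not large enough on every measure for a firm call.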